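`C=C[N:2]=[N+:9]=[N-:1].Clc1cccc([C:8]#[CH:7])c1`

On the board we have a vinyl group sitting on N2 of the azide `C=CN=[N+]=[N-]`, and a chloroaryl group sitting on C8 of the alkyne `[CH:7]#[C:8]c1cccc(Cl)c1`, whose other alkyne carbon, C7, bears a hydrogen. Drawn whole, the reaction is `C=C[N:2]=[N+:9]=[N-:1].Clc1cccc([C:8]#[CH:7])c1>>C=C[n:2]1[n:9][n:1][cH:7][c:8]1-c1cccc(Cl)c1`. Two bonds must form, N2-C8 and N1-C7, with N1 as the terminal nitrogen of the azide. The product is a triazole, and its ring holds five atoms. The second reaction keeps the same alkyne and puts a methyl group in place of the vinyl group: the azide is `C[N:2]=[N+:9]=[N-:1]` and the product is `C[n:2]1[n:9][n:1][cH:7][c:8]1-c1cccc(Cl)c1`. The one change sits directly on N2, an atom that forms a new bond.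

What would a chemist expect from these drawings alone? The forecaster reasoned that methyl would stay inert, while vinyl would conjugate with the azide through N2. That conjugation should raise the azide's occupied orbital and lower its empty orbital, and both interactions with the alkyne should improve. The forecaster expected part of that gain to be offset by conjugation lost at the transition state. The forecaster concluded that the vinyl member would have the lower barrier, and it guessed a definite size for the gap.

Energies are given in electronic energy at ωB97M-V/def2-TZVP//B3LYP-D3(BJ)/def2-SVP in the gas phase and a barrier is counted from the separated molecules, unless something else is named. The blind forecast that the vinyl member would have the lower barrier does not hold: the barrier in electronic energy above the separated molecules at ωB97M-V/def2-TZVP//B3LYP-D3(BJ)/def2-SVP in the gas phase for the methyl member, 18.7 kcal/mol, is lower than that for the vinyl member, 19.8 kcal/mol. As for the size of the gap, the blind forecast of 1.5 kcal/mol for the gap by which the vinyl member would lie below the other, both barriers taken in electronic energy above the separated molecules at ωB97M-V/def2-TZVP//B3LYP-D3(BJ)/def2-SVP in the gas phase, came out 2.6 kcal/mol too large. Set the two members against each other, and the barrier in electronic energy above the separated molecules at ωB97M-V/def2-TZVP//B3LYP-D3(BJ)/def2-SVP in the gas phase of the vinyl member lies 1.1 kcal/mol above that of the methyl member.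

Now we look inside each transition state. Before we read the bonds, by bond order is meant the Wiberg bond order in the IAO basis, by charge the IAO charge, at B3LYP-D3(BJ)/def2-SVP. The changed group stands on N2. The bonds to ask about are N2-C8, at that atom, and then N1-C7. The two members are about the same in the share of its change in bond order that N2-C8 has made, the share of its change in bond order that N1-C7 has made, the charge on C8 and the charge on C7, all at the transition state. The transition state is early in both members. Taking the two new bonds side by side, at the transition state of the methyl member, N1-C7 and N2-C8 are about equally far along.

Next come the two azide nitrogens that take new bonds. At N2, the atom bearing the changed group, the calculation has a charge of -0.20 e on N2 at the transition state of the methyl member, beside a charge of -0.18 e on N2 at the transition state of the vinyl member. Then the terminal nitrogen: the charge on N1 at the transition state of the vinyl member, -0.13 e, is more positive than that at the transition state of the methyl member, -0.16 e.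

At the end of the step, with the triazole made, the reaction energy in electronic energy between the separate, relaxed molecules of the two sides at ωB97M-V/def2-TZVP//B3LYP-D3(BJ)/def2-SVP in the gas phase for the vinyl member, -70.8 kcal/mol, is higher than that for the methyl member, -74.5 kcal/mol. We close with the barriers once more, where the barrier in electronic energy above the separated molecules at B3LYP-D3(BJ)/def2-SVP in the gas phase for the methyl member, 13.0 kcal/mol, and that for the vinyl member, 13.3 kcal/mol, are about the same.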